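The question is what barrier each of the four rival cycloaddition paths of `C=CC[N+](=C)[O-]` with `C=COC(C)C` has, and what goes along with that barrier.

Start with the groups on the reacting atoms. In the dipole, `C=CC[N+:4](=[CH2:8])[O-:7]`, C8 is a bare methylene end, double-bonded to N4. N4 bears the formal positive charge and carries the allyl group and O7, which bears the formal negative charge. In the alkene, `CC(C)O[CH:9]=[CH2:2]`, C9 carries the isopropoxy group through its ether oxygen, and C2 is a bare methylene end. The dipole offers two ends, C8 and O7, and the alkene offers two carbons, so there are two ways of joining them. One way is `C=CC[N+:4](=[CH2:8])[O-:7].CC(C)O[CH:9]=[CH2:2]>>C=CC[N:4]1[CH2:8][C@@H:9](OC(C)C)[CH2:2][O:7]1`: C8-C9 forms and O7-C2 forms, with the substituted carbon C9 bonded to C8. The other way is `C=CC[N+:4](=[CH2:8])[O-:7].CC(C)O[CH:9]=[CH2:2]>>C=CC[N:4]1[CH2:8][CH2:2][C@H:9](OC(C)C)[O:7]1`: C8-C2 forms and O7-C9 forms, with C9 bonded to O7. Either way C8-N4 drops to a single bond, C9-C2 drops to a single bond, and the product holds a ring of five atoms. Each way goes by two names, exo and endo, which gives four paths: the exo substituted carbon at carbon path to `C=CC[N:4]1[CH2:8][C@@H:9](OC(C)C)[CH2:2][O:7]1`, the exo substituted carbon at oxygen path to `C=CC[N:4]1[CH2:8][CH2:2][C@H:9](OC(C)C)[O:7]1`, the endo substituted carbon at oxygen path to `C=CC[N:4]1[CH2:8][CH2:2][C@@H:9](OC(C)C)[O:7]1` and the endo substituted carbon at carbon path to `C=CC[N:4]1[CH2:8][C@H:9](OC(C)C)[CH2:2][O:7]1`. Within each pair the bonds are the same, and the products are drawn as mirror images at the stereocentre C9, but the hand drawn is arbitrary: each path gives both enantiomers.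

The forecaster reasoned that the alkoxy group would donate into the double bond and pile electron density onto C2. It reasoned that C9 would be left as the site better able to carry positive character. The forecaster expected that C8 would bond most readily to C2 and that O7 would close onto C9. The forecaster judged that the two paths with the substituted carbon at oxygen would have the lower barriers. The forecaster argued that the endo form would mainly bring repulsion between the ether oxygen and the allyl group on nitrogen. The forecaster expected that exo would lie below endo in each pair.

The level is ωB97M-V/def2-TZVP//B3LYP-D3(BJ)/def2-SVP in the gas phase, the energies are given in electronic energy and a barrier is counted from the separated molecules, unless something else is named. On the ranking of the four paths, the blind forecast that the barriers would rise in the order the exo substituted carbon at oxygen path, the endo substituted carbon at oxygen path, the exo substituted carbon at carbon path and the endo substituted carbon at carbon path does not hold: in rising order of the barrier in electronic energy above the separated molecules at ωB97M-V/def2-TZVP//B3LYP-D3(BJ)/def2-SVP in the gas phase: the exo substituted carbon at oxygen path, 9.6 kcal/mol, and the endo substituted carbon at oxygen path, 10.3 kcal/mol, about the same; the endo substituted carbon at carbon path, 17.1 kcal/mol; the exo substituted carbon at carbon path, 18.6 kcal/mol.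

The calculation gives a range of 9.0 kcal/mol between the lowest and the highest value of the barrier in electronic energy above the separated molecules at ωB97M-V/def2-TZVP//B3LYP-D3(BJ)/def2-SVP in the gas phase in the series. Set beside the endo substituted carbon at carbon path, the barrier in electronic energy above the separated molecules at ωB97M-V/def2-TZVP//B3LYP-D3(BJ)/def2-SVP in the gas phase of the exo substituted carbon at oxygen path lies 7.5 kcal/mol below that of the endo substituted carbon at carbon path. Within the pair with the substituted carbon at oxygen, the barrier in electronic energy above the separated molecules at ωB97M-V/def2-TZVP//B3LYP-D3(BJ)/def2-SVP in the gas phase of the exo substituted carbon at oxygen path and that of the endo substituted carbon at oxygen path lie 0.7 kcal/mol apart, which counts as about the same. The exo substituted carbon at oxygen path and the endo substituted carbon at oxygen path lie too close to name a winner.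

What do the four transition states look like? On each path the reacting atoms form a ring of five atoms, exo or endo as the path's name says. By bond order is meant the Wiberg bond order in the IAO basis, by charge the IAO charge, at B3LYP-D3(BJ)/def2-SVP.

The exo substituted carbon at carbon path forms C8-C9 and O7-C2. At its saddle point C8-C9 has covered 45% of the way to its product bond order at the transition state of the exo substituted carbon at carbon path, and O7-C2 has covered 40% of the way to its product bond order. The transition state of the exo substituted carbon at carbon path is central.

The exo substituted carbon at oxygen path forms C8-C2 and O7-C9. Here C8-C2 has covered 41% of the way to its product bond order at the transition state of the exo substituted carbon at oxygen path, and O7-C9 has covered 26% of the way to its product bond order. The transition state of the exo substituted carbon at oxygen path is early.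

The endo substituted carbon at oxygen path forms the same two bonds as its exo partner. For this path C8-C2 has covered 41% of the way to its product bond order at the transition state of the endo substituted carbon at oxygen path, and O7-C9 has covered 29% of the way to its product bond order. The transition state of the endo substituted carbon at oxygen path is early.

The endo substituted carbon at carbon path forms C8-C9 and O7-C2 again. On this path C8-C9 has covered 43% of the way to its product bond order at the transition state of the endo substituted carbon at carbon path, and O7-C2 has covered 38% of the way to its product bond order. The transition state of the endo substituted carbon at carbon path is central.

Next come the charges on the two ends of the dipole, path by path in the same sequence. One finds C8 with a charge of -0.20 e at the transition state of the exo substituted carbon at carbon path and O7 with a charge of -0.43 e. Next stand C8 with a charge of -0.17 e at the transition state of the exo substituted carbon at oxygen path and O7 with a charge of -0.52 e. Then come C8 with a charge of -0.18 e at the transition state of the endo substituted carbon at oxygen path and O7 with a charge of -0.50 e. The remaining path has C8 with a charge of -0.21 e at the transition state of the endo substituted carbon at carbon path and O7 with a charge of -0.42 e.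

Does the charge on C8 at the transition state go along with the barrier?

Among the four paths, in every pair that differs in both, the lower barrier in electronic energy above the separated molecules at ωB97M-V/def2-TZVP//B3LYP-D3(BJ)/def2-SVP in the gas phase goes with the less negative charge on C8 at the transition state; in two further pairs the barrier differs though that charge does not.

And the charge on O7 at the transition state?

Among the four paths, in every pair that differs in both, the lower barrier in electronic energy above the separated molecules at ωB97M-V/def2-TZVP//B3LYP-D3(BJ)/def2-SVP in the gas phase goes with the more negative charge on O7 at the transition state; in one further pair the barrier differs though that charge does not.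

Turning to the products, the calculation lays the paths out in rising order of the reaction energy in electronic energy between the separate, relaxed molecules of the two sides at ωB97M-V/def2-TZVP//B3LYP-D3(BJ)/def2-SVP in the gas phase: the endo substituted carbon at oxygen path, -40.8 kcal/mol, and the exo substituted carbon at oxygen path, -40.8 kcal/mol, about the same; the endo substituted carbon at carbon path, -32.0 kcal/mol, and the exo substituted carbon at carbon path, -32.0 kcal/mol, about the same.

Does the reaction energy go along with the barrier?

Among the four paths, in every pair that differs in both, the lower barrier in electronic energy above the separated molecules at ωB97M-V/def2-TZVP//B3LYP-D3(BJ)/def2-SVP in the gas phase goes with the lower reaction energy between the separate, relaxed molecules of the two sides; in one further pair the barrier differs though the reaction energy does not.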